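Here is the structure to study: `c1(CNC(=O)Nc2cn3c(n[c:7]([CH:4]4[CH2:5][CH2:1][N:6]([CH2:3][CH2:9]4)[C:2]([O:8]C(C)(C)C)=O)n3)cc2)ccncc1`. Start at the tert-butyl group, step through O8 to C2, the carbonyl carbon of a carbamate, and arrive at N6, the ring nitrogen. N6 is bonded to C1 and C3, and the saturated ring closes through C1-C5-C4 on one side and C3-C9-C4 on the other. C4 carries the only other ring substituent, through C7, a carbon of a fused bicyclic aromatic system with several ring nitrogens. That system bears a urea, and a pyridylmethyl group ends the chain. No bond forms or breaks: this is a piperidine ring passing out of its chair. The moving part runs C3-C9-C4-C5-C1-N6, with the carbamate on N6 and the aromatic system on C4 riding along. The source of both energies and geometries is OrbMol v2 (a neural network potential). The drawing leaves several things open. Where does C7 stand on C4? Is this chair the lower of the two? What shape does the ring reach? Does N6 stay spread out along the path, and what happens about C2-N6? In the chair, C7 on C4 is axial. Whether this chair is the lower of the two was not computed. From the chair the ring moves to a twist-boat. The angle sum at N6 is about 360° in the chair, 360° at the top and about 355° in the twist-boat. At the top the twist about C2-N6 (zero when flat) comes to about 5°. The potential was trained to match ωB97M-V with def2-TZVPD. Now for the energies along the path. Barriers count from the first minimum, as gas-phase electronic energy. The climb out of the chair costs a barrier of 5.4 kcal/mol. One initial conformer stands behind the barrier. The end lies 1.0 kcal/mol above the start. The end state sits behind a return barrier of 4.4 kcal/mol. This is the first leg of a ring inversion; the way on to the other chair was not computed.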